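The forecaster thought of charge on seeing these structures. I write the step down: `O=C(Nc1cc(-c2cc3c([nH]2)[C@@]2(CCC[N@+:6]([CH2:8][CH:9]=[CH2:4])([O-:1])C2)CNC3=O)ccn1)c1ccc(F)cc1>>N(c1nccc(-c2[nH]c3c(C(NC[C@]34CCC[N:6](C4)[O:1][CH2:4][CH:9]=[CH2:8])=O)c2)c1)C(c1ccc(cc1)F)=O`. The drawing shows a [2,3]-sigmatropic shift of an N-allyl amine oxide. I read the drawing before anything else. N6 carries O1 and the allyl chain C8, C9, C4. N6 has the formal plus charge and O1 the formal minus. C4-O1 forms. C8-N6 breaks. C9-C8 turns into a double bond. C4-C9 drops to a single bond. I commit to that reading.

Now the lengths. The forecaster reasoned that the step should be clearly exothermic. It argued that the charged nitrogen-oxygen unit would be neutralised, and that a strong carbon-oxygen bond would replace a weak, polarised bond to a cationic nitrogen. The forecaster concluded that the transition state should be somewhat early, with the new carbon-oxygen bond long. The forecaster thought the compact geometry would limit how far apart the termini could be. It expected the two partial bonds to stay close in length. The forecaster judged that C8-N6 would be weak in the reactant and would stretch easily. It expected the forming C4-O1 bond to be slightly longer than C8-N6.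

Now the barrier. The forecaster reasoned from two opposing effects. It argued that charge would be quenched at the saddle point in the gas phase, and that this should favour a lower barrier. The forecaster thought the oxide oxygen might accept a weak contact from the nearby pyrrole or lactam hydrogen. That contact would weaken as the oxygen turned toward C4, and this should work against the first effect. The forecaster assumed the spirocyclic ring and the distant aryl amide would stay spectators. The forecaster concluded with one figure from that balance.

I have the case in hand. Now I want energies. Counting starts at the path's first minimum, in gas-phase electronic energy. The origin of both energies and geometries is OrbMol v2 (a neural network potential). I take the energy of the whole step. The calculation gives a -6.3 kcal/mol reaction energy between the path's two minima. Next I want the climb. For the climb I have a barrier that comes to 25.4 kcal/mol. The blind forecast of 18.0 kcal/mol for the barrier was 7.4 kcal/mol too low. The path started from a single starting conformer.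

Now the bonds at the saddle point. GFN2-xTB gave the bond orders, of Wiberg's kind. The two bonds that change as drawn show a C4-O1 bond order of 0.44 at the transition state and a C8-N6 bond order of 0.36. The allyl chain shows a C9-C8 bond order of 1.49 and a C4-C9 bond order of 1.41.

I turn to the lengths. The product has C4-O1 measuring 1.43 Å in the path's last minimum. The saddle point has C4-O1 of length 1.93 Å at the transition state. The forecast of 2.10 Å for C4-O1 ended up 0.17 Å too long. Then the breaking bond. The reactant has C8-N6 at 1.51 Å at the start of the path. The saddle point has a C8-N6 separation of 1.98 Å in the transition state. The guess of 1.95 Å for C8-N6 came out 0.03 Å too short. The potential approximates ωB97M-V/def2-TZVPD. The energy of the saddle point was lowered by three tenths of a kcal/mol, a correction fitted to DFT on like steps. The drawing leaves out a hydrogen bond from a hydrogen on nitrogen to O1, present at all three points.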